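Start with what is drawn, and ask what sits at the reacting atoms: `C[N+:4](=[CH2:9])[N-:1]C(=O)c1ccccc1.[CH:6]#[CH:5]>>C[N:4]1[CH2:9][CH:6]=[CH:5][N:1]1C(=O)c1ccccc1`. The step drawn here, read from left to right, is a 1,3-dipolar cycloaddition of an azomethine imine to an alkyne. What does N1 carry? It bears the negative formal charge and a benzoyl group, whose carbonyl carbon is bonded straight to it, and its other neighbour is N4. And N4? You see the positive formal charge there, a methyl group, and a double bond to C9, a methylene end with two hydrogens. The partner is the bare alkyne, acetylene: C5 and C6 each hold one hydrogen beside the triple bond. Which bonds change? Two bonds form, C9-C6 and N1-C5. C9-N4 drops to a single bond, and C6-C5, a triple bond in the alkyne, is a double bond in the product. What do you get? A neutral five-membered ring with both nitrogens side by side, C9 as its methylene, and C5 and C6 as its alkene carbons. Both barriers are electronic energies in the gas phase, counted from the separated molecules, on geometries from B3LYP-D3(BJ)/def2-SVP. At B3LYP-D3(BJ)/def2-SVP this step's barrier is 5.4 kcal/mol, at B3LYP-D3(BJ)/def2-TZVP 8.2 kcal/mol: a move by +2.8 kcal/mol. Over 54 steps of the class, computed alike, that change has a median of +3.3 kcal/mol; its middle eight tenths run from +2.9 kcal/mol to +4.3 kcal/mol: this step lies under the lower end of that span. Take the barrier at B3LYP-D3(BJ)/def2-SVP of a next step computed alike and add the median of its class; the barrier at B3LYP-D3(BJ)/def2-TZVP should lie within 1.0 kcal/mol of that: it held in eight of ten or more of these steps. Left as it stands, this step's 5.4 kcal/mol at B3LYP-D3(BJ)/def2-SVP lies 2.8 kcal/mol from its barrier at B3LYP-D3(BJ)/def2-TZVP; the sum with the median, 8.7 kcal/mol, is 0.5 kcal/mol off, within the allowance; that allowance is the span's longer side from the median: a step can lie beyond the end nearer the median and within the allowance. This step is itself among the 54 steps counted.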